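As drawn in `C[C:8]#[N+:5][CH2-:3].CCC[C:1]#[N:7]>>CCC[C:1]1=[N:7][CH2:3][N:5]=[C:8]1C`, the reacting carbon C8 bears a methyl group, the reacting carbon C3 is a methylene end with two hydrogens, and the reacting carbon C1 bears a propyl chain, while N7 carries no group. The step drawn here, read from left to right, is a 1,3-dipolar cycloaddition of a nitrile ylide to a nitrile. The ylide `[CH2-:3][N+:5]#[C:8]C` has a triple bond from C8 to N5, a formal positive charge on N5 and a formal negative charge on C3. Its partner `CCC[C:1]#[N:7]` is butanenitrile, whose cyano group joins C1 to N7 by a triple bond. The product `CCC[C:1]1=[N:7][CH2:3][N:5]=[C:8]1C` is a neutral molecule with a five-membered ring of three carbon atoms and two nitrogen atoms. C8-C1 and C3-N7 are the two new bonds, and the drawing shows no bond broken outright. On the product side, C1-N7 is a double bond, and N5 carries a double bond to C8. One set of geometries, optimised at B3LYP-D3(BJ)/def2-SVP, serves both levels; all energies are electronic energies in the gas phase; a reaction energy is the difference between the separate, relaxed molecules of the two sides. For this step the calculation gives a reaction energy of -61.5 kcal/mol at B3LYP-D3(BJ)/def2-SVP and of -55.5 kcal/mol at B3LYP-D3(BJ)/def2-TZVP: a shift of +6.0 kcal/mol. Among the 39 steps counted for this class, the median shift is +6.0 kcal/mol and eight of ten fall between +5.2 kcal/mol and +6.6 kcal/mol; this step is among those counted and lies inside that span. With a further step of this class in hand, the reaction energy at B3LYP-D3(BJ)/def2-TZVP is estimated as the one at B3LYP-D3(BJ)/def2-SVP plus 6.0 kcal/mol, with a margin of 0.8 kcal/mol, that span's farthest reach from its median; such a margin covers the move from one level to the other and says nothing of the error left at the second. On this step -61.5 kcal/mol plus 6.0 kcal/mol gives -55.5 kcal/mol, which is the value computed at B3LYP-D3(BJ)/def2-TZVP to the tenth. With the geometries unchanged, a better level, ωB97M-V/def2-TZVP, gives this step a reaction energy of -64.4 kcal/mol.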